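Bonds to make and break in `Clc1cccc([SiH2:1][CH2:6][C:3]#[N:8])c1>>Clc1cccc([SiH2:1][N:8]=[C:3]=[CH2:6])c1`: Si1-N8 forms, Si1-C6 breaks. Reading across the arrow, C6-C3 rises to a double bond, and C3-N8 drops from the triple bond of the cyano group to a double bond.

The step drawn here, read from left to right, is a 1,3 shift of silicon from carbon to nitrogen in alpha-silyl nitriles.

Silicon starts on the methylene carbon C6 and ends on the nitrogen N8, with C3 between them. The chloro-substituted aryl ring and the two hydrogens on Si1 come through unchanged.

Note to self on the geometries: the saddle point and the minima on both sides were optimised at B3LYP-D3(BJ)/def2-SVP in the gas phase, and every other level here is a single point on those geometries. Open questions for this one saddle point: how high does it stand above the reactant? How much does that number differ from level to level? And what does the reaction energy come to at each level?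

Convention for these notes: energies are given in electronic energy at B3LYP-D3(BJ)/def2-SVP in the gas phase and a barrier is counted from the reactant at its lowest located minimum, unless something else is named.

Shifts come first, starting with the two levels that keep the basis set of the geometry's own level. With B3LYP-D3(BJ)/def2-SVP as the reference, PBE0-D3(BJ)/def2-SVP//B3LYP-D3(BJ)/def2-SVP gives a barrier, counted from the reactant at its lowest located minimum, that is 1.6 kcal/mol lower, in electronic energy in the gas phase. Next functional on the same basis set: with B3LYP-D3(BJ)/def2-SVP as the reference, ωB97X-D/def2-SVP//B3LYP-D3(BJ)/def2-SVP gives a barrier, counted from the reactant at its lowest located minimum, that is 2.2 kcal/mol higher, in electronic energy in the gas phase. Same functional, other basis set: with B3LYP-D3(BJ)/def2-SVP as the reference, ωB97X-D/6-311+G(d,p)//B3LYP-D3(BJ)/def2-SVP gives a barrier, counted from the reactant at its lowest located minimum, that is 1.5 kcal/mol higher, in electronic energy in the gas phase. On that basis set with another functional, with B3LYP-D3(BJ)/def2-SVP as the reference, M06-2X/6-311+G(d,p)//B3LYP-D3(BJ)/def2-SVP gives a barrier, counted from the reactant at its lowest located minimum, that is 1.6 kcal/mol lower, in electronic energy in the gas phase.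

Now the barriers themselves, in the same order. The calculation gives a 54.5 kcal/mol barrier at B3LYP-D3(BJ)/def2-SVP in the gas phase, in electronic energy, above the reactant at its lowest located minimum. The first single point has a 52.9 kcal/mol barrier at PBE0-D3(BJ)/def2-SVP//B3LYP-D3(BJ)/def2-SVP in the gas phase, in electronic energy, above the reactant at its lowest located minimum. Next stands a 56.7 kcal/mol barrier at ωB97X-D/def2-SVP//B3LYP-D3(BJ)/def2-SVP in the gas phase, in electronic energy, above the reactant at its lowest located minimum. The change of basis set brings a 56.0 kcal/mol barrier at ωB97X-D/6-311+G(d,p)//B3LYP-D3(BJ)/def2-SVP in the gas phase, in electronic energy, above the reactant at its lowest located minimum. Last comes a 52.9 kcal/mol barrier at M06-2X/6-311+G(d,p)//B3LYP-D3(BJ)/def2-SVP in the gas phase, in electronic energy, above the reactant at its lowest located minimum.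

Then the two ends of the step, the product against the reactant. The geometry's own level has a reaction energy of 8.8 kcal/mol at B3LYP-D3(BJ)/def2-SVP in the gas phase, in electronic energy, between the reactant and the product, each at its lowest located minimum. Going through the single points in the same order, the step has a reaction energy of 9.7 kcal/mol at PBE0-D3(BJ)/def2-SVP//B3LYP-D3(BJ)/def2-SVP in the gas phase, in electronic energy, between the reactant and the product, each at its lowest located minimum. Next comes a reaction energy of 11.5 kcal/mol at ωB97X-D/def2-SVP//B3LYP-D3(BJ)/def2-SVP in the gas phase, in electronic energy, between the reactant and the product, each at its lowest located minimum. Then stands a reaction energy of 12.6 kcal/mol at ωB97X-D/6-311+G(d,p)//B3LYP-D3(BJ)/def2-SVP in the gas phase, in electronic energy, between the reactant and the product, each at its lowest located minimum. And the final single point gives a reaction energy of 11.6 kcal/mol at M06-2X/6-311+G(d,p)//B3LYP-D3(BJ)/def2-SVP in the gas phase, in electronic energy, between the reactant and the product, each at its lowest located minimum.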